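Look at the reactant with me, `C/C(C/N=C(/N)O)=N\O`, and picture somebody who has only the drawing to go on. The forecaster thought at once of two carbon-nitrogen double bonds adding across each other inside one molecule. You can check the bookkeeping on the labelled reaction, `C/[C:6](C/[N:8]=[C:2](/N)O)=[N:1]\O>>C[C:6]12C[N:8]1[C:2](N)(O)[N:1]2O`. C6 and N1 are the carbon and nitrogen of the unit that carries a hydroxyl group on nitrogen. C2 and N8 are the other double bond, and C2 also carries an amino group and a hydroxyl group. C2-N1 forms and C6-N8 forms. One methylene carbon is all that links C6 to N8 in the reactant. What does that give in the product, `CC12CN1C(N)(O)N2O`? A three-membered ring and a four-membered ring that share one edge.

How did the reasoning go from there? The forecaster reasoned that a thermal addition of two double bonds through four centres should suffer from poor orbital overlap. It reasoned further that the product should lie well above the reactant in energy, since the short tether would force the small rings and the conjugation of both double bonds would be lost. The forecaster thought that the groups around the closing ring would add cost, and that their lone pairs would give the transition state little in return. On all this it expected a very high barrier. The forecaster argued that a step so costly in energy should have its transition state close to the product, so that both new bonds should already be fairly short there. Which of the two would be the shorter? The forecaster pictured C2 as an electrophilic carbon meeting the nitrogen N1, and it expected that contact to be the more advanced one. The bond at the future bridgehead, it reasoned, would have to close under the greatest distortion and should therefore be the longer one.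

Now you can turn to the calculation, and geometry comes before energy. Start with the bond to the carbon that bears the amino group. The optimised saddle point has C2-N1 measuring 1.57 Å at the transition state. The forecast of 1.85 Å for C2-N1 came out 0.28 Å too long. For scale, the path ends with C2-N1 measuring 1.51 Å at the product end of the path.

And the bridgehead bond? At the saddle point you find C6-N8 measuring 2.06 Å at the transition state. On this distance, the forecast of 1.95 Å for C6-N8 came out 0.11 Å too short, which counts as a hit. The same bond finishes as C6-N8 measuring 1.50 Å at the product end of the path.

Lengths tell you where the atoms are; how much bonding is there? A word on definitions is needed here: the charges are IAO charges and the bond orders are of Wiberg's kind, in the IAO basis, at B3LYP-D3(BJ)/def2-SVP. By that count, C2-N1 stands at 86% of its change in bond order at the transition state, and C6-N8 stands at 41% of its change in bond order. If you want one figure for the pair, the two forming bonds have made 63% of their change in bond order on average. That brings us to where the saddle point sits on the path: the blind forecast that the transition state would be late holds: this is a late transition state.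

The energies are left, and you need the convention: unless something else is named, an energy here is an electronic energy at ωB97M-V/def2-TZVP on geometries from B3LYP-D3(BJ)/def2-SVP in the gas phase, and a barrier is counted from the minimum at the reactant end of the path. How does the product end compare with the reactant end? The two minima are separated by a 41.5 kcal/mol reaction energy in electronic energy between the minima at the two ends of the path at ωB97M-V/def2-TZVP//B3LYP-D3(BJ)/def2-SVP in the gas phase. And how high is the climb itself? The calculation arrives at a barrier in electronic energy above the minimum at the reactant end of the path at ωB97M-V/def2-TZVP//B3LYP-D3(BJ)/def2-SVP in the gas phase that comes to 64.8 kcal/mol. Set against that figure, the blind forecast of 60.0 kcal/mol for the barrier in electronic energy above the minimum at the reactant end of the path at ωB97M-V/def2-TZVP//B3LYP-D3(BJ)/def2-SVP in the gas phase came out 4.8 kcal/mol too low.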